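Groups on the reacting atoms first, straight from the drawing: `CC(=O)OC[C:4]1=[C:5](C(F)(F)F)[CH2:1][S:3](=O)(=O)[CH2:8]1>>CC(=O)OC[C:4]([C:5](C(F)(F)F)=[CH2:1])=[CH2:8].O=[S:3]=O`. The step drawn here, read from left to right, is a cheletropic loss of sulfur dioxide from a 3-sulfolene to a diene.

The left side is one molecule, `CC(=O)OC[C:4]1=[C:5](C(F)(F)F)[CH2:1][S:3](=O)(=O)[CH2:8]1`: a five-membered ring with a single sulfur among its ring atoms and a single carbon-carbon double bond in the ring. S3 carries two doubly bonded oxygens, and its two ring neighbours are the methylene carbons C1 and C8, each with two hydrogens. C1 is bonded to C5, C8 is bonded to C4, and C4 and C5 are the two ends of the ring double bond. Neither of those two carbons has a hydrogen. C5 bears the trifluoromethyl group. C4 bears a methylene carbon linked through oxygen to an acetyl group, which puts an acetate ester one carbon out from the ring.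

The right side is two separate molecules. One is sulfur dioxide, `O=[S:3]=O`: S3 with its two oxygens and no carbon attached. The other is the open-chain diene `[CH2:8]=[C:4](COC(C)=O)[C:5](=[CH2:1])C(F)(F)F`, whose four-carbon backbone runs C1, C5, C4, C8. In it the two substituted carbons, C5 and C4, are the inner pair, and C1 and C8 are the unsubstituted methylene ends.

The C1-S3 bond breaks and the C8-S3 bond breaks, and both of the lost bonds are at S3. No new bond joins two atoms that were unlinked on the left. C1-C5 rises to a double bond, C4-C8 rises to a double bond, and C5-C4 drops to a single bond.

Both levels are run on one set of geometries, from B3LYP-D3(BJ)/def2-SVP; a reaction energy is the difference between the separate, relaxed molecules of the two sides; electronic energies in the gas phase are used throughout. This step's reaction energy is 8.4 kcal/mol at B3LYP-D3(BJ)/def2-SVP and 17.3 kcal/mol at ωB97M-V/def2-TZVP: the reaction energy shifts by +8.9 kcal/mol. Among the 493 steps counted for this class, the same change of level shifts the reaction energy by +8.8 kcal/mol in the median, by +7.6 kcal/mol to +10.1 kcal/mol in eight of ten; this step is among those counted and lies inside that span. For a further step in this class, add 8.8 kcal/mol to the value at B3LYP-D3(BJ)/def2-SVP, and the result estimates its reaction energy at ωB97M-V/def2-TZVP; the margin is 1.3 kcal/mol (how far the span above reaches from its median); that margin is on the change of level alone. This step by the rule: 8.4 kcal/mol plus 8.8 kcal/mol comes to 17.2 kcal/mol; the value computed at ωB97M-V/def2-TZVP is 17.3 kcal/mol, 0.1 kcal/mol away, inside the margin.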